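Which bonds have to be made and broken in `c1ccc([C@@H:6]([CH:1]=[CH2:5])[O:3][C:2]#[N:7])nc1>>c1ccc(/[CH:6]=[CH:1]\[CH2:5][N:7]=[C:2]=[O:3])nc1`? N7-C5 forms and O3-C6 breaks. As drawn, from left to right, this step is a [3,3]-sigmatropic rearrangement of an allylic cyanate or thiocyanate to an isocyanate or isothiocyanate.

What does the reactant carry at its saturated carbon? In `[CH2:5]=[CH:1][C@@H:6]([O:3][C:2]#[N:7])c1ccccn1` that carbon is C6, a stereocentre as drawn. It bears one hydrogen, a pyridine ring joined through the ring carbon next to the ring nitrogen, the oxygen O3, and C1 of a vinyl group.

What stands at the two ends of the reacting atoms? On the oxygen side, O3 is bound to C2, the carbon of a cyano group, and C2 has a triple bond to the terminal nitrogen N7. On the other side, C1 bears one hydrogen and has a double bond to C5, a methylene end with two hydrogens. No bond of the six-membered pyridine ring changes.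

How are these atoms linked? They run as one chain: N7, C2, O3, C6, C1, C5. N7 and C5, the two ends of that chain, are the atoms of the new bond. At the saddle point the reacting atoms form a ring of six atoms.

Which bonds change order? C2-O3 rises to a double bond, and so does C6-C1. N7-C2 drops from a triple to a double bond. C1-C5 drops to a single bond.

What is new in the product? In `[O:3]=[C:2]=[N:7][CH2:5]/[CH:1]=[CH:6]\c1ccccn1` the stereocentre at C6 is gone. C5 is now a methylene group bound to N7, and C2 bears N7 and O3 by double bonds as an isocyanate group. C6 now bears the pyridine ring, one hydrogen and a double bond to C1, with the ring and C5 on the same side of that double bond.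

Electronic energies in the gas phase, barriers from the reactant at its lowest located minimum; both levels on geometries from B3LYP-D3(BJ)/def2-SVP. This step's barrier is 11.7 kcal/mol at B3LYP-D3(BJ)/def2-SVP and 10.2 kcal/mol at B3LYP-D3(BJ)/def2-TZVP: it moves by -1.5 kcal/mol. Among the 165 steps of its class computed alike the median move is -2.1 kcal/mol; between -2.6 kcal/mol and -0.8 kcal/mol lie eight of ten: this step lies inside that span. What to allow for on a next step of this class computed alike: 1.3 kcal/mol around the barrier at B3LYP-D3(BJ)/def2-SVP with the class's median added, as in eight of ten or more of these steps. For this step too the sum came within the allowance: 9.6 kcal/mol, 0.6 kcal/mol from its barrier at B3LYP-D3(BJ)/def2-TZVP; without the median added the miss is 1.5 kcal/mol; this step is one of the 165 steps counted. This step's barrier is better taken from ωB97M-V/def2-TZVP, which on the same geometries gives 18.6 kcal/mol.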